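I read the structures before anything else. The reactant is `C/[N:6]=[C:7](\C)[C:2](C)(O)[CH3:4]`. C2 carries a hydroxyl group, two methyl groups, one of them C4, and the bond to C7. C7 carries a methyl group and a double bond to N6. N6 bears a methyl group of its own. The product is `C[N:6](/[C:7](C)=[C:2](\C)O)[CH3:4]`. There N6 has two methyl groups, and the double bond stands between C2 and C7.

Now I list the changes. C2-C4 breaks. C4-N6 forms. C2-C7 rises to a double bond. C7-N6 drops to a single bond. The reacting atoms C2, C7, N6 and C4 close a ring of four atoms at the saddle point. I commit to that: a methyl group is handed from carbon to nitrogen over a three-atom unit.

What would one expect from the drawing alone? The forecaster reasoned that a saturated carbon shifting over such a unit is electronically disfavoured, since the methyl carbon has only one orbital to bind with. It reasoned that the four-membered arrangement would add to the cost. The forecaster thought the hydroxyl group on C2 could stabilise charge building there, and it thought the lone pair on N6 would lend the shift some displacement-like character. The barrier should therefore be very high, in the forecaster's view, though eased by these two groups. For the geometry, the forecaster pictured the methyl carbon bridging C2 and N6 roughly symmetrically, with the forming bond expected to be slightly the shorter of the two. The forecaster argued that a stretched carbon-carbon bond would have given up much of its bond order while the carbon-nitrogen contact would have won only a small share, so the breaking bond should be the further along.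

Now the saddle point itself. The calculation gives 2.08 Å for C4-N6 and 2.44 Å for C2-C4 at the transition state. On the forming bond: the forecast of 2.02 Å for C4-N6 was 0.06 Å too short, which counts as a hit. On the breaking bond: the forecast of 2.10 Å for C2-C4 was 0.34 Å too short.

How far has each bond come? I need a definition here: charges are IAO charges and bond orders are Wiberg bond orders in the IAO basis, at B3LYP-D3(BJ)/def2-SVP on the data set's geometries. On the share of change: C4-N6 has made 45% of its change in bond order at the transition state, and C2-C4 has made 64% of its change in bond order. The calculation also gives a synchronicity of 0.82 at the transition state. On the two changing bonds: the blind forecast that C2-C4 would be further along than C4-N6 at the transition state has the numbers leaning in its favour: they put C2-C4 ahead, though not by enough on every measure for a firm call. I leave that there.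

Which side does the saddle point look like? On its position: this is a central transition state.

What does the methyl carbon carry in this picture? The calculation finds C4 with a charge of -0.36 e at the transition state, beside C2 with a charge of 0.09 e and N6 with a charge of -0.22 e.

Only now the energies. A convention comes in: unless something else is named, an energy here is an electronic energy at B3LYP-D3/TZVP in the gas phase, and a barrier is counted from the reactant as the data set optimised it on its own. The energies are the RGD1 data set's own, at B3LYP-D3/TZVP; the set assigned the saddle point to this reaction with a trained classifier and reports no path followed from it at a DFT level; bond orders and charges are ours, at B3LYP-D3(BJ)/def2-SVP on the data set's geometries. How high is the climb? The calculation gives a barrier of 90.4 kcal/mol in electronic energy at B3LYP-D3/TZVP in the gas phase (above the reactant as the data set optimised it on its own). On that height: the blind forecast of 58.0 kcal/mol for the barrier in electronic energy at B3LYP-D3/TZVP in the gas phase (above the reactant as the data set optimised it on its own) was 32.4 kcal/mol too low.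

How do the two sides compare? The calculation gives a reaction energy of 11.5 kcal/mol in electronic energy at B3LYP-D3/TZVP in the gas phase (between the molecules of the two sides, each as the data set optimised it on its own). The way back is the last question, and for it the calculation gives a 79.0 kcal/mol reverse barrier in electronic energy at B3LYP-D3/TZVP in the gas phase (above the product as the data set optimised it on its own).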